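The bonds to be made and broken stand in the drawn reaction, `CC(C)(OC(F)(F)F)[C:8]#[CH:3].Cl[B:5](Cl)[Cl:7]>>CC(C)(OC(F)(F)F)/[C:8](=[CH:3]/[B:5](Cl)Cl)[Cl:7]`: C3-B5 forms, C8-Cl7 forms and B5-Cl7 breaks. C3 is the alkyne carbon that carries the hydrogen. C8 is the alkyne carbon bonded to a quaternary carbon, and that quaternary carbon carries two methyl groups and a trifluoromethoxy group. B5 holds three chlorine atoms, Cl7 among them. In the product B5 is bonded to C3 and keeps two chlorine atoms, Cl7 is bonded to C8, and C3-C8 is drawn as a double bond where the alkyne has a triple bond. The quaternary carbon keeps its groups on both sides of the arrow, so that part of the drawing carries no bond change.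

As drawn, from left to right, this step is a haloboration of an alkyne, boron and the halogen adding to one side over four centres.

The saddle point of this step and the minima on both sides were optimised at B3LYP-D3(BJ)/def2-SVP, in the gas phase. Every other level named here is a single point on those geometries. At each of them the energy is taken anew on the structures already found, and the structures stay as they are. So there are four levels to hold against one set of structures. How high is the barrier at the geometry's own level? What number does each of the other levels give for it? And which way does each level shift that number, and by how much?

What follows is electronic energy at B3LYP-D3(BJ)/def2-SVP in the gas phase wherever nothing else is named, with each barrier counted from the separated molecules. The step has a barrier of 10.8 kcal/mol in electronic energy above the separated molecules at B3LYP-D3(BJ)/def2-SVP in the gas phase.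

Now the level that shares its basis set with the geometry's own level. It assigns this saddle point a barrier of 19.1 kcal/mol in electronic energy above the separated molecules at B3LYP/def2-SVP//B3LYP-D3(BJ)/def2-SVP in the gas phase.

Then come two levels that change the basis set. One of them gives the step a barrier of 9.3 kcal/mol in electronic energy above the separated molecules at B3LYP-D3(BJ)/6-31G(d)//B3LYP-D3(BJ)/def2-SVP in the gas phase. The other gives it a barrier of 15.0 kcal/mol in electronic energy above the separated molecules at B3LYP-D3(BJ)/def2-TZVP//B3LYP-D3(BJ)/def2-SVP in the gas phase.

What happens to the energy of the whole step, from one side of the arrow to the other? The geometry's own level has a reaction energy in electronic energy between the separate, relaxed molecules of the two sides at B3LYP-D3(BJ)/def2-SVP in the gas phase that comes to -24.4 kcal/mol. The level that shares its basis set brings a reaction energy in electronic energy between the separate, relaxed molecules of the two sides at B3LYP/def2-SVP//B3LYP-D3(BJ)/def2-SVP in the gas phase that comes to -16.7 kcal/mol. The two changes of basis set bring, in turn, a reaction energy in electronic energy between the separate, relaxed molecules of the two sides at B3LYP-D3(BJ)/6-31G(d)//B3LYP-D3(BJ)/def2-SVP in the gas phase that comes to -25.4 kcal/mol. The second of them brings a reaction energy in electronic energy between the separate, relaxed molecules of the two sides at B3LYP-D3(BJ)/def2-TZVP//B3LYP-D3(BJ)/def2-SVP in the gas phase that comes to -20.1 kcal/mol.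

That leaves the shifts of the barrier, taken in the same order of levels. For the level that shares the basis set, in electronic energy in the gas phase, the change from B3LYP-D3(BJ)/def2-SVP to B3LYP/def2-SVP//B3LYP-D3(BJ)/def2-SVP raises the barrier, counted from the separated molecules, by 8.3 kcal/mol. For the first change of basis set, in electronic energy in the gas phase, the change from B3LYP-D3(BJ)/def2-SVP to B3LYP-D3(BJ)/6-31G(d)//B3LYP-D3(BJ)/def2-SVP lowers the barrier, counted from the separated molecules, by 1.5 kcal/mol. For the second, in electronic energy in the gas phase, the change from B3LYP-D3(BJ)/def2-SVP to B3LYP-D3(BJ)/def2-TZVP//B3LYP-D3(BJ)/def2-SVP raises the barrier, counted from the separated molecules, by 4.2 kcal/mol.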